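`CC[C:1]#[N+:2][CH2-:4].C/[CH:9]=[CH:7]\C(F)(F)F`

Note to self on this step. Two bonds have to be made, C1-C7 and C4-C9, and none breaks as drawn: `CC[C:1]#[N+:2][CH2-:4].C/[CH:9]=[CH:7]\C(F)(F)F>>CC[C:1]1=[N:2][CH2:4][C@H:9](C)[C@@H:7]1C(F)(F)F`. The step drawn here, read from left to right, is a 1,3-dipolar cycloaddition of a nitrile ylide to an alkene.

Left partner, `[CH2-:4][N+:2]#[C:1]CC`: a three-atom chain C1, N2, C4. The ethyl group hangs on C1, N2 carries the formal plus charge, and C4 is a methylene end with the formal minus charge. Right partner, `C/[CH:9]=[CH:7]\C(F)(F)F`: C7 and C9 are the alkene carbons, with the trifluoromethyl group on C7 and the methyl group on C9. C1 links to C7 and C4 links to C9, so the methyl group lands on the carbon beside the methylene and the trifluoromethyl group on the carbon beside the one bearing the ethyl group. C7-C9 drops to a single bond, and C1-N2 drops from a triple to a double bond. Walking round the new ring: C1, N2, C4, C9, C7, then back to C1. The product `CC[C:1]1=[N:2][CH2:4][C@H:9](C)[C@@H:7]1C(F)(F)F` has a five-membered ring with one nitrogen and four carbons. C7 and C9 each keep one hydrogen and are drawn as stereocentres there. C4 stays a methylene.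

Both new bonds belong to one drawn step, so the path can be followed by watching four atoms: C1, C7, C4, C9.

Conventions before any numbers. Energies are given in electronic energy at B3LYP-D3(BJ)/def2-SVP in the gas phase, unless something else is named, and a barrier is counted from the complex of the two partners. Also, the bond orders are of Wiberg's kind, in the IAO basis.

Look at C1 and C7, and at C4 and C9: at 24% of the stretch of the path in which the bonds change the electronic energy at B3LYP-D3(BJ)/def2-SVP in the gas phase is 4.4 kcal/mol above the complex of the two partners, with C1-C7 at 2.60 Å (bond order 0.10), C4-C9 at 2.77 Å (0.12).

Where does the transition state lie? The transition state lies at 39% of the stretch of the path in which the bonds change.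

How high is that point? The calculation finds a barrier in electronic energy above the complex of the two partners at B3LYP-D3(BJ)/def2-SVP in the gas phase that comes to 5.4 kcal/mol, alongside a barrier in electronic energy above the complex of the two partners at ωB97M-V/def2-TZVP//B3LYP-D3(BJ)/def2-SVP in the gas phase that comes to 6.7 kcal/mol.

How far have the changing bonds come there? Judged by how far the bond changes have come at the transition state, 21% on average (under 40% early, over 60% late), the transition state is early; the per cent of the stretch says where it lies on the way, which is another measure.

The path has a single stage.

Back to the same four atoms, C1, C7, C4 and C9: at 75% of the stretch of the path in which the bonds change the electronic energy at B3LYP-D3(BJ)/def2-SVP in the gas phase is 18.7 kcal/mol below the complex of the two partners, with C1-C7 at 2.07 Å (bond order 0.67), C4-C9 at 1.91 Å (0.80).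

At 75% of that stretch the path is not yet at its end: the energy there lies 48.0 kcal/mol above the minimum at the product end of the path. The step has a reaction energy in electronic energy between the minima at the two ends of the path at B3LYP-D3(BJ)/def2-SVP in the gas phase that comes to -66.7 kcal/mol. On the same geometries the more reliable ωB97M-V/def2-TZVP gives this step a reaction energy of -74.5 kcal/mol.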